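`CO[C:5]1=[CH:9][CH:6]=[CH:4]C1.N#C[C:2](C#N)=[CH2:8]`

Two carbon-carbon bonds have to be made in this step: C5-C8 forms and C4-C2 forms. No bond is broken outright. The partners are the five-membered cyclic diene `COC1=CC=CC1`, with labels `CO[C:5]1=[CH:9][CH:6]=[CH:4]C1`, and the alkene `C=C(C#N)C#N`, with labels `N#C[C:2](C#N)=[CH2:8]`. In the diene, C5 bears the methoxy group and is joined through C9 and C6 to C4. In the alkene, C2 carries both cyano groups and C8 is the methylene end. The drawn structures fix the remaining changes. C5-C9 drops to a single bond, C6-C4 drops to a single bond and C8-C2 drops to a single bond, while C9-C6 rises to a double bond. The product is the bicyclic compound `CO[C@]12C=C[C@H](C1)C(C#N)(C#N)C2`, in which the methoxy-bearing carbon has become a bridgehead bonded to the former methylene end.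

At the saddle point the reacting atoms C5, C9, C6, C4, C2 and C8 form a ring of six atoms. That saddle point and the minima on both sides were optimised at B3LYP-D3(BJ)/def2-SVP in the gas phase; every other level discussed below is a single point on those geometries.

Two questions are open. How high is the barrier at the level of the geometries, and how much energy does the step set free? By how much does each number differ once the same structures are evaluated at another level? One convention applies throughout: what follows is electronic energy at B3LYP-D3(BJ)/def2-SVP in the gas phase wherever nothing else is named, with each barrier counted from the separated molecules.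

For the approach of the two molecules the calculation finds a barrier in electronic energy above the separated molecules at B3LYP-D3(BJ)/def2-SVP in the gas phase that comes to 3.7 kcal/mol. The product side is described by a -23.2 kcal/mol reaction energy in electronic energy between the separate, relaxed molecules of the two sides at B3LYP-D3(BJ)/def2-SVP in the gas phase.

The basis set is exchanged next, which leads to a barrier in electronic energy above the separated molecules at B3LYP-D3(BJ)/def2-TZVP//B3LYP-D3(BJ)/def2-SVP in the gas phase that comes to 7.0 kcal/mol. Stated as a difference, in electronic energy in the gas phase, the change from B3LYP-D3(BJ)/def2-SVP to B3LYP-D3(BJ)/def2-TZVP//B3LYP-D3(BJ)/def2-SVP raises the barrier, counted from the separated molecules, by 3.3 kcal/mol. The companion value for the whole step is a -17.9 kcal/mol reaction energy in electronic energy between the separate, relaxed molecules of the two sides at B3LYP-D3(BJ)/def2-TZVP//B3LYP-D3(BJ)/def2-SVP in the gas phase.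

The third level yields a barrier in electronic energy above the separated molecules at PBE0-D3(BJ)/def2-SVP//B3LYP-D3(BJ)/def2-SVP in the gas phase that comes to 0.6 kcal/mol. Here in electronic energy in the gas phase, the change from B3LYP-D3(BJ)/def2-SVP to PBE0-D3(BJ)/def2-SVP//B3LYP-D3(BJ)/def2-SVP lowers the barrier, counted from the separated molecules, by 3.2 kcal/mol. For the product the single points return a -32.9 kcal/mol reaction energy in electronic energy between the separate, relaxed molecules of the two sides at PBE0-D3(BJ)/def2-SVP//B3LYP-D3(BJ)/def2-SVP in the gas phase.

The fourth level completes the set with a barrier in electronic energy above the separated molecules at ωB97X-D/def2-TZVP//B3LYP-D3(BJ)/def2-SVP in the gas phase that comes to 10.2 kcal/mol. Its reaction energy is a -25.5 kcal/mol reaction energy in electronic energy between the separate, relaxed molecules of the two sides at ωB97X-D/def2-TZVP//B3LYP-D3(BJ)/def2-SVP in the gas phase. Against the level of the geometries, in electronic energy in the gas phase, the change from B3LYP-D3(BJ)/def2-SVP to ωB97X-D/def2-TZVP//B3LYP-D3(BJ)/def2-SVP raises the barrier, counted from the separated molecules, by 6.5 kcal/mol.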